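A: The bonds to make and break can be read from this drawing: `c1nc([C@@H]([c:2]2[cH:10][cH:11][cH:9][cH:8][c:13]2[O:5][C:7](C)(C)[CH:3]=[CH2:4])c2ccc(Br)cc2)ccc1>>[C@@H:8]1([C:13](=[O:5])[C:2]([C@H](c2ncccc2)c2ccc(Br)cc2)=[CH:10][CH:11]=[CH:9]1)[CH2:4][CH:3]=[C:7](C)C`. C4-C8 forms and C7-O5 breaks.

B: What else has to change to reach the drawn product?

A: In the chain, C3-C7 turns into a double bond and C4-C3 falls to a single bond. O5-C13 turns into a double bond. In the ring, C13-C8, C8-C9 and C11-C10 drop to single bonds, and C9-C11 rises to a double bond.

B: Which groups sit on or next to the reacting atoms?

A: C7 carries two methyl groups besides O5 and C3. C8 carries one hydrogen. C2 is the ring atom on the other side of C13, and it bears a carbon with a bromophenyl ring and a pyridyl ring on it. In the product, C8 holds its hydrogen and the new chain, and C13 is a carbonyl carbon.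

A: Read left to right, the step is the Claisen rearrangement of an allyl aryl ether.

B: How long are the two reacting bonds at the saddle point?

A: The bond to be broken measures a C7-O5 distance of 1.45 Å at the start of the path. The computed saddle point has C4-C8 measuring 2.17 Å and C7-O5 at 2.13 Å in the transition structure. The new bond has a C4-C8 distance of 1.57 Å at the product end of the path.

B: And what are their bond orders there?

A: Here GFN2-xTB gave the bond orders, of Wiberg's kind. The two reacting bonds stand as C4-C8 with a bond order of 0.33 in the transition state and C7-O5 with a bond order of 0.26.

B: What about the bonds around them?

A: The chain shows C3-C7 with a bond order of 1.41 and C4-C3 with a bond order of 1.48. Around the oxygen, the computation shows O5-C13 with a bond order of 1.44 and C13-C8 with a bond order of 1.19. The far side of the ring has C9-C11 with a bond order of 1.57 and C11-C10 with a bond order of 1.29.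

B: How high does the barrier lie, and where does the step finish?

A: The scale is gas-phase electronic energy, from the starting minimum, unless noted. The neural network potential OrbMol v2 supplied the structures and energies. The calculation yields a 33.8 kcal/mol barrier. For the step as drawn, the computed result is a reaction energy of 8.0 kcal/mol, from the first minimum to the last. The path was followed from a single initial conformer. The potential was fitted to ωB97M-V in def2-TZVPD. The energy of the saddle point was lowered by three tenths of a kcal/mol, to agree with DFT on steps of this kind.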